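Problem. For the step `O=[C:8]([CH3:2])[C@H:5]1CN1>>O=[C:8]=[CH2:2].C1N[CH2:5]1`, how high is the barrier above the reactant, and how long are C5-H2, C2-H2 and C8-C5 at the transition state? The convention for the answer is the following. The data set of Grambow, Pattanaik and Green reports no path followed down from this saddle point; it checked that the motion of the imaginary mode fits the bonds that change. The saddle point and the energies at B97-D3/def2-mSVP are the set's: electronic energies in the gas phase, each side as the set optimised it, the molecules of a side together as one complex. Ours, at B3LYP-D3(BJ)/def2-SVP on the set's geometries, are the bond orders (Wiberg, IAO basis), the IAO charges and any energy named at that level.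

Solution. The reactant `[CH3:2][C:8](=O)[C@H:5]1CN1` is a methyl ketone whose carbonyl carbon C8 carries the methyl carbon C2 on one side and the aziridine carbon C5 on the other. The products are `[CH2:2]=[C:8]=O` and `C1[CH2:5]N1`. Reading the two drawings side by side, C2-H2 breaks, C8-C5 breaks, C5-H2 forms, and C2-C8 rises to a double bond. C2 and C5 are both bonded to C8, so the reacting atoms C2, C8, C5 and H2 close a ring of four atoms at the transition state.

What would one expect from the structures alone? The forecaster reasoned that a four-membered ring gives poor orbital overlap, since the breaking carbon-carbon bond and the forming carbon-hydrogen bond could not both be arranged linearly. It reasoned that the aziridine ring would neither help nor hurt, and it expected the barrier to lie above that of a six-centre hydrogen shift. The forecaster thought that the carbonyl oxygen would help the carbon-carbon bond to cleave, and it expected that bond to be stretched a good deal at the saddle point. The forecaster pictured the hydrogen roughly between its two carbons, so that the new bond to C5 should still be long.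

For the height, the calculation gives a barrier above the reactant that comes to 85.5 kcal/mol. On the barrier: the blind forecast of 72.0 kcal/mol for the barrier came out 13.5 kcal/mol too low. For the two sides it gives a reaction energy that comes to 29.2 kcal/mol. For the back reaction it gives a reverse barrier above the products' complex that comes to 56.3 kcal/mol.

Now the geometry of the four-membered ring. The calculation places C5-H2 at 1.37 Å and C2-H2 at 1.61 Å and C8-C5 at 1.82 Å at the transition state. On the new bond to hydrogen: the forecast of 1.45 Å for C5-H2 came out 0.08 Å too long, which counts as a hit. On the carbon-carbon bond: the forecast of 2.15 Å for C8-C5 came out 0.33 Å too long. On where the hydrogen sits: C5-H2 at the transition state, 1.37 Å, is shorter than C2-H2, 1.61 Å. On the bond orders of its two bonds: at the transition state, C5-H2 is less advanced than C2-H2. The motion at the saddle point has a single imaginary frequency of 1401i cm-1.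

The answer: a barrier of 85.5 kcal/mol above the reactant at B97-D3/def2-mSVP; C5-H2 at 1.37 Å and C2-H2 at 1.61 Å and C8-C5 at 1.82 Å at the transition state.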